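In the drawn reaction, `C[C:9](=[CH2:6])[CH2:3][S@:2](C)=[N:8]C(=O)c1c(F)c(F)c(F)c(F)c1F>>C[C:9]([CH2:6][N:8](C(=O)c1c(F)c(F)c(F)c(F)c1F)[S:2]C)=[CH2:3]`, sulfur S2 of the reactant carries a methyl group and is bonded to the methylene carbon C3 and to the nitrogen N8, and N8 carries a pentafluorobenzoyl group. As drawn, from left to right, this step is a [2,3] rearrangement of an allyl sulfilimine to an N-allyl sulfenamide. C3 is attached to C9, which bears a methyl group and is joined by a double bond to the terminal methylene carbon C6. C6 is the other reacting carbon of the allyl unit. In the reactant S2 has three neighbours, namely C3, N8 and the carbon of its methyl group, and its link to N8 is drawn as a double bond. The drawing gives S2 a defined configuration, and no formal charge appears on S2 or N8. The benzene ring of the acyl group on N8 bears fluorine at all five open positions. The product is a neutral sulfenamide in which N8 has three neighbours: the carbonyl carbon, S2 and C6. S2 now has two neighbours, N8 and the carbon of its methyl group, and the drawing gives it no configuration. The nitrogen and the sulfur are joined by a single bond on this side. C6-N8 is the new bond, and C3-S2 is lost. C9-C3 rises to a double bond, which makes C3 the terminal methylene carbon of the product's alkene. C6-C9 drops to a single bond, and C6 becomes the methylene carbon attached to nitrogen. A reaction energy is the difference between the reactant and the product, each at its lowest located minimum; the energies are electronic, in the gas phase; the geometries come from B3LYP-D3(BJ)/def2-SVP and stay the same at both levels. For this step the calculation gives a reaction energy of -29.5 kcal/mol at B3LYP-D3(BJ)/def2-SVP and of -19.0 kcal/mol at B3LYP-D3(BJ)/def2-TZVP; the shift is +10.5 kcal/mol. Among the 70 steps counted for this class, the shift has a median of +8.7 kcal/mol, eight of ten from +7.9 kcal/mol to +9.6 kcal/mol; among those counted, this step lies over that span. On a further step of the class, the estimate of the reaction energy at B3LYP-D3(BJ)/def2-TZVP is the value at B3LYP-D3(BJ)/def2-SVP plus 8.7 kcal/mol, with a margin of 0.9 kcal/mol (how far that span reaches from its median); the margin is on the shift between the two levels alone, not on how accurate either level is. This step by the rule: -29.5 kcal/mol plus 8.7 kcal/mol comes to -20.8 kcal/mol; the value computed at B3LYP-D3(BJ)/def2-TZVP is -19.0 kcal/mol; the difference, 1.8 kcal/mol, is outside the margin; the rule aside, 10.5 kcal/mol separates the value at B3LYP-D3(BJ)/def2-SVP from the value at B3LYP-D3(BJ)/def2-TZVP.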